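The forecaster saw the structures, the bonds that change, the level and the medium; it saw no number of the calculation. The step as drawn is `C1CC[S:2]CC1.C=C[CH2:9][Cl:1]>>C=C[CH2:9][S+:2]1CCCCC1.[Cl-:1]`.

The step drawn here, read from left to right, is a bimolecular alkylation of a sulfide by an alkyl halide to a sulfonium salt.

Partner A is `C1CC[S:2]CC1`, which bears S2, and partner B is `C=C[CH2:9][Cl:1]`, which bears Cl1 and C9.

What can be read off the drawing? Partner A is a ring of six atoms, five carbons and one sulfur. Partner B is a chain of three carbons with a double bond at one end and chlorine at the other. On the right of the arrow, S2 is bonded to three carbons and bears a positive formal charge, and Cl1 stands alone as an anion. S2-C9 forms and C9-Cl1 breaks.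

What would somebody reason from these structures alone? The forecaster reasoned that a soft sulfur would attack C9 from the back side as chloride left. It reasoned that the vinyl group should ease the displacement at C9. The forecaster thought that the ring should pose no serious obstacle to the approach. It argued that the polar medium should favour the transition state of a neutral pair on its way to ions. The forecaster concluded with a figure for the barrier from these points.

And the geometry? The forecaster expected S2-C9 to stay long against its final value at the transition state. It expected C9-Cl1 to be stretched well beyond its starting value. The forecaster pictured a roughly synchronous structure near the middle of the path. It reasoned that a large soft sulfur and an ion pair forming in a polar medium would lead there.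

Which motion carries the pair across the transition state? The calculation locates a single imaginary frequency of 267i cm-1, along with an angle S2-C9-Cl1 of 162° at the transition state. Of the stretching of the two forming and breaking bonds in the imaginary mode, S2-C9 makes up 46%.

How long is the forming bond? In the calculation the path ends with S2-C9 at 1.85 Å at the product end of the path, and the transition state has S2-C9 at 2.66 Å at the transition state. The forecast of 2.45 Å for S2-C9 came out 0.21 Å too short.

And the breaking bond? The path starts with C9-Cl1 at 1.85 Å at the reactant end of the path, and the transition state has C9-Cl1 at 2.46 Å at the transition state. The forecast of 2.35 Å for C9-Cl1 came out 0.11 Å too short, which counts as a hit.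

How far has each bond come? The charges are IAO charges and the bond orders are of Wiberg's kind, in the IAO basis, at B3LYP-D3(BJ)/ma-def2-SVP (with p functions on hydrogen). The optimised structure has S2-C9 with a bond order of 0.28 at the transition state and C9-Cl1 with a bond order of 0.37. S2-C9 has made 30% of its change in bond order, and C9-Cl1 has made 61% of its change in bond order. By this measure the transition state is less synchronous than the forecaster pictured. The two forming and breaking bonds have made 46% of their change in bond order on average. The blind forecast that the transition state would be central holds: this is a central transition state. C9-Cl1 is further along than S2-C9 at the transition state, and the path runs in one stage.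

Where has the charge gone? S2 carries a charge of 0.00 e on S2 at the reactant end of the path and a charge of 0.20 e on S2 at the transition state. Cl1 carries a charge of -0.19 e on Cl1 at the reactant end of the path and a charge of -0.68 e on Cl1 at the transition state. Partner A has given up 0.27 e of charge at the transition state, and partner B has taken up 0.27 e of charge at the transition state.

Now the energies. Energies are given in free energy (low modes after Grimme, 1 atm) at ωB97M-V/def2-TZVP//B3LYP-D3(BJ)/ma-def2-SVP (with p functions on hydrogen) in a conductor-like polarizable continuum model of acetonitrile, unless something else is named, and a barrier is counted from the complex of the two partners; the geometries were optimised in that medium too.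

How do the frontier orbitals of the partners line up? The gap from the HOMO of partner B to the LUMO of partner A at B3LYP-D3(BJ)/ma-def2-SVP (with p functions on hydrogen), 8.0 eV, is larger than the gap from the HOMO of partner A to the LUMO of partner B at B3LYP-D3(BJ)/ma-def2-SVP (with p functions on hydrogen), 5.2 eV.

What does it cost to bring the partners into their shapes at the transition state? The electronic distortion energy of partner A at B3LYP-D3(BJ)/ma-def2-SVP (with p functions on hydrogen) in a conductor-like polarizable continuum model of acetonitrile, 0.1 kcal/mol, is smaller than that of partner B, 17.1 kcal/mol. Against this stands an electronic interaction energy of -10.3 kcal/mol between the two distorted partners at the transition state at B3LYP-D3(BJ)/ma-def2-SVP (with p functions on hydrogen) in a conductor-like polarizable continuum model of acetonitrile. The 0.1 kcal/mol of electronic energy to distort partner A, the 17.1 kcal/mol of electronic energy to distort partner B and the electronic interaction energy of -10.3 kcal/mol between them add up to the barrier of 6.9 kcal/mol in electronic energy above the separated molecules at B3LYP-D3(BJ)/ma-def2-SVP (with p functions on hydrogen) in a conductor-like polarizable continuum model of acetonitrile.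

What does the whole step yield? The calculation assigns it a reaction energy in free energy (low modes after Grimme, 1 atm) between the minima at the two ends of the path at ωB97M-V/def2-TZVP//B3LYP-D3(BJ)/ma-def2-SVP (with p functions on hydrogen) in a conductor-like polarizable continuum model of acetonitrile that comes to -4.4 kcal/mol.

How high is the climb? It comes out as a 21.2 kcal/mol barrier in free energy (low modes after Grimme, 1 atm) above the complex of the two partners at ωB97M-V/def2-TZVP//B3LYP-D3(BJ)/ma-def2-SVP (with p functions on hydrogen) in a conductor-like polarizable continuum model of acetonitrile. The blind forecast of 19.0 kcal/mol for the barrier in free energy (low modes after Grimme, 1 atm) above the complex of the two partners at ωB97M-V/def2-TZVP//B3LYP-D3(BJ)/ma-def2-SVP (with p functions on hydrogen) in a conductor-like polarizable continuum model of acetonitrile came out 2.2 kcal/mol too low.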